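`O=[C:7]1[CH:8]=[CH:5][C@@H:3]1Oc1ccccc1>>O=[C:7]=[CH:8]/[CH:5]=[CH:3]/Oc1ccccc1`

`O=[C:7]1[CH:8]=[CH:5][C@@H:3]1C(F)(F)F>>O=[C:7]=[CH:8]/[CH:5]=[CH:3]/C(F)(F)F`

Each of the two reactions drawn here, read from left to right, is an electrocyclic ring opening of a cyclobutenone to a vinylketene.

The single change between the two structures is the group on C3: a phenoxy group, bonded through its oxygen atom, in the phenoxy member, and a trifluoromethyl group, bonded through its carbon atom, in the trifluoromethyl member. Each reactant is a four-membered ring made up of C7, C8, C5 and C3. C7 is the carbonyl carbon, C8 and C5 share the ring double bond, and C3 is the saturated ring carbon, a stereocentre that bears one hydrogen and the varied group and closes the ring through its bond to C7. The two reactions make and break the same bonds. C7-C3 breaks and the ring opens; no bond forms between atoms that were unbonded. C7-C8 rises to a double bond, C5-C3 rises to a double bond, and C8-C5 drops to a single bond. The varied group sits directly on C3, an atom that loses a bond, and stays attached to it. Each product is an open chain: a ketene unit of oxygen, C7 and C8, joined through C5 to C3, which is the alkene carbon that carries the varied group.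

The geometries come from B3LYP-D3(BJ)/def2-SVP for both levels; which barrier is the lower is said only for gaps over 1.0 kcal/mol; either member's barrier starts from the reactant at its lowest located minimum; the kind of energy and the medium stay the same throughout: electronic energy, in the gas phase.

At B3LYP-D3(BJ)/def2-SVP the calculation gives 21.8 kcal/mol for the phenoxy member and 23.5 kcal/mol for the trifluoromethyl member; the gap is 1.7 kcal/mol, and the lower barrier is the phenoxy member's.

The phenoxy member comes to a barrier of 25.5 kcal/mol at ωB97M-V/def2-TZVP, the trifluoromethyl member to one of 26.1 kcal/mol: the two lie 0.6 kcal/mol apart, too close to call.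

The change from B3LYP-D3(BJ)/def2-SVP to ωB97M-V/def2-TZVP moves the phenoxy member's barrier by +3.7 kcal/mol and the trifluoromethyl member's by +2.6 kcal/mol; with its sign, as the trifluoromethyl member's barrier less the phenoxy member's, the gap reads +1.7 kcal/mol and then +0.6 kcal/mol: a move of 1.1 kcal/mol.

Across 350 counted pairs of 307 reactions in this class, by size, the median move is 3.1 kcal/mol for a barrier and 0.5 kcal/mol for a gap, and eight gaps of ten move by 0.9 kcal/mol or less; the order that is called at B3LYP-D3(BJ)/def2-SVP, in 237 pairs, stands at ωB97M-V/def2-TZVP in 192, is turned round in none and is too close to call in 45; this pair is one of those counted.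

With a further pair of the class in view, the gap at B3LYP-D3(BJ)/def2-SVP stands for the gap at ωB97M-V/def2-TZVP, give or take 0.9 kcal/mol in eight cases of ten; the barriers themselves move at least twice as far: 3.1 kcal/mol in the median against 0.5 kcal/mol; what is counted is what the change of level does to a pair's gap, not the error of either level.

Worked on this pair: a move of 1.1 kcal/mol, beyond the allowance of 0.9 kcal/mol; the order of the two is called at B3LYP-D3(BJ)/def2-SVP and too close to call at ωB97M-V/def2-TZVP.

How often such an estimate holds was counted on some computed cases of the class; for further cases it may hold less often.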